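The forecaster thought of a four-centre loss of dihydrogen as soon as it saw the alcohol `C[C@@H](O)CC#N` on the left and the ketone `CC(=O)CC#N` on the right. Let us put the labelled reaction on the board: `C[C@H:9](CC#N)[OH:6]>>C[C:9](CC#N)=[O:6].[H][H]`. We read it slowly. C9 carries a methyl group, a cyanomethyl group, the hydrogen H9 and the oxygen O6. O6 carries H6. On the product side H9 and H6 are joined to each other and to nothing else.

The forecaster reasoned that two hydrogens leaving from neighbouring atoms would have to pass through a tight ring made of C9, H9, H6 and O6. It reasoned that an elimination of this kind is unfavourable in the orbital sense, so the climb should be very costly. The methyl group was expected to help the developing carbonyl a little. The cyanomethyl group was thought to polarise C9 slightly, and it was not expected to conjugate with the new carbonyl. The forecaster concluded that neither group takes part directly, so its barrier would be that of a generic secondary alcohol losing dihydrogen. On geometry, the forecaster pictured both bonds to hydrogen as substantially stretched and the new contact between the hydrogens as already short. It argued that dihydrogen is a strong product and that the carbonyl would be largely made at the top, so the transition state should be late.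

Now we go through what the calculation has, one thing at a time, and we begin with the geometry. As drawn, C9-H9 breaks, O6-H6 breaks and H9-H6 forms, while C9-O6 rises to a double bond. At the saddle point the reacting atoms form a ring of four atoms. We take the bond from carbon to hydrogen as our starting question. The optimised structures have C9-H9 at 1.11 Å at the reactant end of the path, and then C9-H9 at 1.50 Å at the transition state. On that stretch, the forecast of 1.50 Å for C9-H9 came out exactly right, which counts as a hit. Next we look at the pair of hydrogens. Between them we find H9-H6 at 1.02 Å, against H9-H6 at 0.76 Å at the product end of the path. The blind forecast of 0.95 Å for H9-H6 at the transition state came out 0.07 Å too short, which counts as a hit. For completeness we add the hydroxyl bond, where the calculation finds O6-H6 at 0.97 Å at the reactant end of the path and O6-H6 at 1.37 Å at the transition state.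

Lengths tell us where the atoms are; how far has each bond changed? A word on definitions before we write anything down: by bond order is meant the Wiberg bond order in the IAO basis, by charge the IAO charge, at B3LYP-D3(BJ)/def2-SVP. At the top of the path, C9-H9 has covered 61% of the way to its product bond order at the transition state. For the hydroxyl bond, O6-H6 has covered 78% of the way to its product bond order. For the new bond, H9-H6 has covered 27% of the way to its product bond order. We can also write that at the transition state, C9-H9 is further along than H9-H6, and that at the transition state, O6-H6 is further along than H9-H6. The carbon-oxygen bond appears as C9-O6 with a bond order of 1.16 at the transition state. By that measure, the carbonyl is less fully made at the top than the forecaster expected. Averaging over the ring, on average the three forming and breaking bonds stand at 55% of their change in bond order, and the calculation assigns a synchronicity of 0.74 at the transition state. As to where the saddle point lies along the path, the blind forecast that the transition state would be late does not hold: this is a central transition state.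

What remains on the board is the height of the climb. Our convention for energies: the level is ωB97M-V/def2-TZVP//B3LYP-D3(BJ)/def2-SVP in the gas phase and the energies are given in electronic energy, unless something else is named; a barrier is counted from the minimum at the reactant end of the path. We check how the number depends on the functional: keeping the structures of the saddle point and of the minima on both sides as B3LYP-D3(BJ)/def2-SVP gave them, the barrier in electronic energy above the minimum at the reactant end of the path in the gas phase is 86.6 kcal/mol at B3LYP-D3(BJ)/def2-SVP, 90.6 kcal/mol at M06-2X/def2-TZVP and 89.0 kcal/mol at ωB97M-V/def2-TZVP. As for the height, the blind forecast of 78.0 kcal/mol for the barrier in electronic energy above the minimum at the reactant end of the path at ωB97M-V/def2-TZVP//B3LYP-D3(BJ)/def2-SVP in the gas phase came out 11.0 kcal/mol too low.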